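Read the drawn structures first. One reactant is ethane, `C[CH3:1]`: C1 is a methyl carbon that carries the other methyl group and the hydrogen H1. The other reactant is `[H]/N=[C-:6]/[NH+]=[N:9]\[H]`, a chain of three atoms with formal charges. C6 is drawn with a negative charge and bears an imine nitrogen on one side. The nitrogen in the middle is drawn protonated and positive. N9 is the outer nitrogen, doubly bonded to the middle one and carrying one hydrogen. The product is a single molecule, `[H]/N=[C:6](/N[NH2:9])[CH2:1]C`, in which C6 holds the ethyl group and N9 holds two hydrogens.

Three bonds change between the two sides. C1-C6 forms, N9-H1 forms, and C1-H1 breaks. The reacting atoms make a ring of five atoms at the transition state.

What would one expect from the drawing alone? The forecaster reasoned that a plain alkane bond to hydrogen is strong and nonpolar, so the climb should stay costly. It thought that the charged partner is high in energy, and it expected that this would not remove the cost. The forecaster argued that the light hydrogen would be partly handed over to N9 at the saddle point. It reasoned that C1 could bond to C6 only once its bond to hydrogen had loosened, so the carbon-carbon contact should stay long. The forecaster concluded that N9-H1 would be further along than C1-C6.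

The saddle point and the energies are the RGD1 data set's: electronic energies at B3LYP-D3/TZVP in the gas phase, each side as the set optimised it, each molecule on its own. The set assigned the saddle point to this reaction with a trained classifier and reports no path followed from it at a DFT level. Bond orders (Wiberg, IAO basis) and IAO charges are ours, at B3LYP-D3(BJ)/def2-SVP on the set's geometries.

How do the three contacts look at the saddle point? The optimised structure has lengths of 2.36 Å for C1-C6 and 1.39 Å for N9-H1 and 1.31 Å for C1-H1 at the transition state. For the carbon-carbon contact, the forecast of 2.50 Å for C1-C6 is 0.14 Å longer than the calculated value and counts as a hit. The forecast of 1.35 Å for N9-H1 is 0.04 Å shorter than the calculated value and counts as a hit.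

How far has each bond come? In bond order terms, C1-C6 stands at 28% of its change in bond order, and N9-H1 stands at 42% of its change in bond order. The breaking bond is the third to ask about: C1-H1 stands at 43% of its change in bond order. Turning to the two forming bonds: the blind forecast that N9-H1 would be further along than C1-C6 at the transition state has the numbers leaning in its favour: they put N9-H1 ahead, though not by enough on every measure for a firm call. As for the position of the saddle point, the transition state is early.

How high is the climb? The calculation finds a 23.2 kcal/mol barrier above the separate reactants. On that energy, the blind forecast of 30.0 kcal/mol for the barrier lies 6.8 kcal/mol over the calculated value. Comparing the two sides yields a reaction energy that comes to -66.8 kcal/mol. The way back has a reverse barrier above the product that comes to 89.9 kcal/mol.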